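Which bonds change in the step `Clc1cccc(-c2cc[c:1]([N+:3]#[C-:5])cc2)c1>>Clc1cccc(-c2cc[c:1]([C:5]#[N:3])cc2)c1`, and how high is its barrier?

C1 is a carbon of a benzene ring and carries the isocyano group through N3, while each of its two ring neighbours bears a hydrogen atom and no substituent. As drawn, from left to right, this step is a rearrangement of an isocyanide to a nitrile. Para to C1, the same ring is joined by a single carbon-carbon bond to a second benzene ring, and that second ring bears a chlorine atom meta to this link. The molecule is thus a biphenyl with one substituent on each ring.

Within the isocyano group, N3 stands between C1 and C5. N3 has two neighbours and carries a formal positive charge. C5 is the terminal atom, has N3 as its one neighbour, and carries a formal negative charge. A triple bond joins these two atoms.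

Two bonds change, and both of them are at C1: C1-N3 breaks and C1-C5 forms. One atom of the group therefore gives up its link to the ring, and the other atom of the same group takes that place. The chlorine atom, the link between the rings and the hydrogen atoms take no part in these changes, and both six-membered rings remain as drawn.

In the product C1 bears the cyano group: the new C1-C5 bond gives C5 two neighbours, C1 and N3, and N3 is now the terminal atom. Neither atom of the group carries a formal charge there, and the triple bond between them stands in both structures. The chlorophenyl ring remains para to the new group at C1.

Counted from the reactant at its lowest located minimum: electronic energies, gas phase, geometries from B3LYP-D3(BJ)/def2-SVP throughout. -2.7 kcal/mol: by so much this step's barrier moves from B3LYP-D3(BJ)/def2-SVP, 42.0 kcal/mol, to B3LYP-D3(BJ)/def2-TZVP, 39.3 kcal/mol. Over 192 steps of the class, computed alike, that change has a median of -2.8 kcal/mol; its middle eight tenths run from -3.4 kcal/mol to -2.5 kcal/mol: this step lies inside that span. What to allow for on a next step of this class computed alike: 0.6 kcal/mol around the barrier at B3LYP-D3(BJ)/def2-SVP with the class's median added, as in eight of ten or more of these steps. For this step the sum is 39.2 kcal/mol and the barrier at B3LYP-D3(BJ)/def2-TZVP 39.3 kcal/mol: 0.1 kcal/mol apart, within the allowance.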